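`CCC(=O)c1cccc(-[n:4]2[n:2][c:6](C)[o:3][c:8]2=O)c1`

What does the barrier of this step come to, and how does the number change with the kind of energy and the level of theory?

The reactant is a five-membered ring with two adjacent nitrogens. N4 carries an aryl ring with a propanoyl group in the meta position, C6 carries a methyl group, C8 carries the exocyclic oxygen, and O3 lies between C6 and C8. The step is drawn as `CCC(=O)c1cccc(-[n:4]2[n:2][c:6](C)[o:3][c:8]2=O)c1>>CCC(=O)c1cccc([N-:4][N+:2]#[C:6]C)c1.O=[C:8]=[O:3]`. The step drawn here, read from left to right, is a loss of carbon dioxide from a 1,3,4-oxadiazol-2(3H)-one to a nitrile imine. Two ring bonds break, C6-O3 and N4-C8. C8-O3 rises to a double bond in the carbon dioxide, and C6-N2 is drawn as a triple bond on the product side, with N4 negative and N2 positive.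

The forecaster reasoned that carbon dioxide would recover a good part of the price of the two broken ring bonds. It thought the nitrile imine a high-energy species that would depend on spreading the charge of N4 into the aryl ring. The forecaster judged that the meta propanoyl group would help only modestly and that the methyl group would do little. The forecaster expected the products to lie clearly above the reactant in electronic energy. At the transition state the forecaster pictured the forming triple bond and the departing carbon dioxide both distant from their relaxed geometries. It expected the ring to lose its delocalization early. The barrier should therefore exceed the reaction energy.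

A convention comes first: what follows is electronic energy at ωB97M-V/def2-TZVP on geometries from B3LYP-D3(BJ)/def2-SVP in the gas phase wherever nothing else is named, with each barrier counted from the reactant at its lowest located minimum. The calculation finds a barrier of 59.1 kcal/mol in electronic energy above the reactant at its lowest located minimum at ωB97M-V/def2-TZVP//B3LYP-D3(BJ)/def2-SVP in the gas phase for the saddle point. The blind forecast of 45.0 kcal/mol for the barrier in electronic energy above the reactant at its lowest located minimum at ωB97M-V/def2-TZVP//B3LYP-D3(BJ)/def2-SVP in the gas phase was 14.1 kcal/mol too low.

The kinds of energy come next. The first addition is zero-point energy, which gives a barrier of 55.5 kcal/mol in electronic energy with zero-point energy above the reactant at its lowest located minimum at ωB97M-V/def2-TZVP//B3LYP-D3(BJ)/def2-SVP in the gas phase. Enthalpy comes next, with a barrier of 56.4 kcal/mol in enthalpy above the reactant at its lowest located minimum at ωB97M-V/def2-TZVP//B3LYP-D3(BJ)/def2-SVP in the gas phase. Free energy follows, with a barrier of 53.3 kcal/mol in free energy (harmonic, 1 atm) above the reactant at its lowest located minimum at ωB97M-V/def2-TZVP//B3LYP-D3(BJ)/def2-SVP in the gas phase. The Grimme treatment of the low modes gives a barrier of 54.0 kcal/mol in free energy (low modes after Grimme, 1 atm) above the reactant at its lowest located minimum at ωB97M-V/def2-TZVP//B3LYP-D3(BJ)/def2-SVP in the gas phase. The standard state of a dissolved species is the reference concentration at which its free energy is quoted. Moved to that reference, the harmonic treatment gives a barrier of 53.3 kcal/mol in free energy (harmonic, 1 M) above the reactant at its lowest located minimum at ωB97M-V/def2-TZVP//B3LYP-D3(BJ)/def2-SVP in the gas phase. The Grimme treatment then gives a barrier of 54.0 kcal/mol in free energy (low modes after Grimme, 1 M) above the reactant at its lowest located minimum at ωB97M-V/def2-TZVP//B3LYP-D3(BJ)/def2-SVP in the gas phase.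

The same geometries can also be taken to other levels. With the saddle point and the minima on both sides kept as optimised at B3LYP-D3(BJ)/def2-SVP, the barrier in electronic energy above the reactant at its lowest located minimum in the gas phase comes to 53.6 kcal/mol at B3LYP-D3(BJ)/def2-SVP, 51.0 kcal/mol at B3LYP-D3(BJ)/def2-TZVP, 59.4 kcal/mol at PBE0-D3(BJ)/def2-SVP, 56.9 kcal/mol at ωB97X-D/6-311+G(d,p) and 59.1 kcal/mol at ωB97M-V/def2-TZVP. Set against the level of the geometries, going from B3LYP-D3(BJ)/def2-SVP to B3LYP-D3(BJ)/def2-TZVP//B3LYP-D3(BJ)/def2-SVP, in electronic energy in the gas phase, lowers the barrier, counted from the reactant at its lowest located minimum, by 2.6 kcal/mol. Two further shifts stand beside that one. Going from B3LYP-D3(BJ)/def2-SVP to PBE0-D3(BJ)/def2-SVP//B3LYP-D3(BJ)/def2-SVP, in electronic energy in the gas phase, raises the barrier, counted from the reactant at its lowest located minimum, by 5.8 kcal/mol. Going from B3LYP-D3(BJ)/def2-SVP to ωB97X-D/6-311+G(d,p)//B3LYP-D3(BJ)/def2-SVP, in electronic energy in the gas phase, raises the barrier, counted from the reactant at its lowest located minimum, by 3.3 kcal/mol.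

Last comes where the step leads. The path ends at a 42.8 kcal/mol reaction energy in electronic energy between the minima at the two ends of the path at ωB97M-V/def2-TZVP//B3LYP-D3(BJ)/def2-SVP in the gas phase. The same two ends give a 37.0 kcal/mol reaction energy in electronic energy between the minima at the two ends of the path at B3LYP-D3(BJ)/def2-SVP in the gas phase. The step has a 48.2 kcal/mol reaction energy in electronic energy between the separate, relaxed molecules of the two sides at ωB97M-V/def2-TZVP//B3LYP-D3(BJ)/def2-SVP in the gas phase. The blind forecast of 29.0 kcal/mol for the reaction energy in electronic energy between the separate, relaxed molecules of the two sides at ωB97M-V/def2-TZVP//B3LYP-D3(BJ)/def2-SVP in the gas phase was 19.2 kcal/mol too low.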